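`C[Si](C)(C)/[CH:1]=[CH:9]/[CH2:7][B:2](Cl)Cl>>C[Si](C)(C)[C@H:1]([CH:9]=[CH2:7])[B:2](Cl)Cl`

`Cl[B:2](Cl)[CH2:7]/[CH:9]=[CH:1]/C1CCC1>>Cl[B:2](Cl)[C@@H:1](C1CCC1)[CH:9]=[CH2:7]`

As drawn, from left to right, either reaction is a 1,3-borotropic shift of an allylboron compound.

One group separates the two structures: the trimethylsilyl member carries a trimethylsilyl group on C1, and the cyclobutyl member carries a cyclobutyl group on that same atom. The first group is a silicon atom bearing three methyl groups. The second is a four-membered carbon ring, attached through one of its ring carbons. The rest of the drawing is common to both reactants: a chain of three carbons, C1, C9 and C7, with a double bond between C1 and C9, and a methylene carbon at C7. That methylene carbon is bonded to the boron atom B2, which also bears two chlorine atoms. In both reactions the B2-C1 bond forms and the B2-C7 bond breaks, so boron passes from one end of the chain to the other. The C9-C1 bond drops to a single bond, and the C7-C9 bond rises to a double bond. The varied group therefore stands on an atom that gains a bond. In each product, C1 bears boron, the varied group, one hydrogen and C9, and C7 is now a terminal methylene carbon. C1 is a stereocentre as drawn.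

No lower barrier is named where the two lie within 1.0 kcal/mol; both kinds of energy rest on the geometries computed at B3LYP-D3(BJ)/def2-SVP, and the harmonic frequencies are computed there too; all barriers here come from one level, B3LYP-D3(BJ)/def2-SVP, in the gas phase; both members' barriers are counted from the reactant at its lowest located minimum; a free energy here means 298.15 K and an ideal gas at 1 atm for every molecule.

The trimethylsilyl member's barrier stands at 21.2 kcal/mol and the cyclobutyl member's at 23.8 kcal/mol in electronic energy; the gap is 2.6 kcal/mol, and the lower barrier is the trimethylsilyl member's.

In free energy the calculation gives 23.8 kcal/mol for the trimethylsilyl member and 25.5 kcal/mol for the cyclobutyl member; the trimethylsilyl member's is the lower by 1.7 kcal/mol.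

The change from electronic energy to free energy moves the trimethylsilyl member's barrier by +2.6 kcal/mol and the cyclobutyl member's by +1.7 kcal/mol; the gap, the cyclobutyl member's barrier less the trimethylsilyl member's, goes from +2.6 kcal/mol to +1.7 kcal/mol: a move of 0.9 kcal/mol.

Taking the counted pairs of the class together, 130 pairs of 95 reactions, a single barrier moves by a median of 2.2 kcal/mol, the gap of a pair by a median of 0.5 kcal/mol, signs left aside; eight of ten gaps stay within 0.9 kcal/mol; the order that is called in electronic energy, in 88 pairs, stands in free energy in 82, is turned round in none and is too close to call in 6; the count takes in this pair too.

If a further pair of this class is in question, the gap in free energy is estimated as the gap in electronic energy, plus or minus 0.9 kcal/mol in eight cases of ten; the barriers themselves move at least twice as far: 2.2 kcal/mol in the median against 0.5 kcal/mol; none of these numbers says how accurate the harmonic treatment is.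

Here the gap moves by 0.9 kcal/mol, which is within the allowance of 0.9 kcal/mol; the order of the two holds, with the trimethylsilyl member the lower in electronic energy as in free energy.

How often such an estimate holds was counted on some computed cases of the class; for further cases it may hold less often.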